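`C[C@@:4]1(C(F)F)[CH:7]=[CH:5][O:1]1>>C/[C:4](C(F)F)=[CH:7]/[CH:5]=[O:1]`

`C[C@@:4]1(c2ccc([N+](=O)[O-])cc2)[CH:7]=[CH:5][O:1]1>>C/[C:4](c1ccc([N+](=O)[O-])cc1)=[CH:7]/[CH:5]=[O:1]`

As drawn, from left to right, either reaction is a four-electron ring opening of a 2H-oxete.

Same in both: a four-membered ring of O1, C5, C7 and C4, with a double bond between C5 and C7 and a methyl group on C4. C4 is the ring's saturated carbon and a stereocentre as drawn, bonded to O1, C7, the methyl group and one further group. One bond breaks, O1-C4, and that opens the ring. No bond forms between atoms that were unbonded. In the drawing, O1-C5 rises to a double bond, C7-C4 rises to a double bond, and C5-C7 drops to a single bond.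

Now the one change. The fourth group on C4 is a difluoromethyl group in the difluoromethyl member and a 4-nitrophenyl group in the 4-nitrophenyl member, where the nitro group stands para to the ring carbon bonded to C4. Either way, the changed group stands directly on a reacting atom, the carbon whose bond to oxygen breaks.

Each product is an open-chain unsaturated aldehyde: C5 carries O1 as its carbonyl oxygen, C7 links C5 to C4, and C4 keeps the methyl group and the changed group.

The numbers compared are electronic energies in the gas phase; the two barriers have the same kind of zero: the reactant at its lowest located minimum; both levels use one set of geometries, optimised at B3LYP-D3(BJ)/def2-SVP; at 1.0 kcal/mol or less a gap counts as too close to call. The barriers at B3LYP-D3(BJ)/def2-SVP are 24.8 kcal/mol for the difluoromethyl member and 22.4 kcal/mol for the 4-nitrophenyl member; the gap is 2.4 kcal/mol, and the lower barrier is the 4-nitrophenyl member's. The difluoromethyl member's barrier stands at 22.6 kcal/mol and the 4-nitrophenyl member's at 20.0 kcal/mol at B3LYP-D3(BJ)/def2-TZVP, a gap of 2.6 kcal/mol with the 4-nitrophenyl member as the lower. The barriers move by -2.2 kcal/mol for the difluoromethyl member and by -2.4 kcal/mol for the 4-nitrophenyl member between B3LYP-D3(BJ)/def2-SVP and B3LYP-D3(BJ)/def2-TZVP; the 4-nitrophenyl member's barrier less the difluoromethyl member's makes a gap of -2.4 kcal/mol before the change and of -2.6 kcal/mol after, a move of 0.2 kcal/mol. Across 368 counted pairs of 264 reactions in this class, a gap moves by 0.3 kcal/mol in the median where a barrier moves by 1.8 kcal/mol (sizes alone), and by 0.6 kcal/mol or less in eight pairs of ten; among the 296 pairs with a called gap at B3LYP-D3(BJ)/def2-SVP the order is the same at B3LYP-D3(BJ)/def2-TZVP for 291, the other way round for none and too close to call for 5; the count takes in this pair too. For a further pair of this class, the estimate of the gap at B3LYP-D3(BJ)/def2-TZVP is the gap at B3LYP-D3(BJ)/def2-SVP, to within 0.6 kcal/mol in eight cases of ten; against a gap's 0.3 kcal/mol, a barrier's own median move is 1.8 kcal/mol: twice as much or more; how true either level is lies outside these numbers. This pair's gap moves by 0.2 kcal/mol, within the allowance of 0.6 kcal/mol; the pair's order holds: the 4-nitrophenyl member has the lower barrier at B3LYP-D3(BJ)/def2-SVP and at B3LYP-D3(BJ)/def2-TZVP.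

How often such an estimate holds was counted on some computed cases of the class; for further cases it may hold less often.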